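`C/[N+:8]([CH2-:3])=[CH:5]\C#N.CS(=O)(=O)/[CH:9]=[CH:1]/C`

Two carbon-carbon bonds have to be made here: C5-C1 forms and C3-C9 forms. Nothing has to be broken outright. The whole change, with labels on the reacting atoms, is `C/[N+:8]([CH2-:3])=[CH:5]\C#N.CS(=O)(=O)/[CH:9]=[CH:1]/C>>CS(=O)(=O)[C@@H:9]1[CH2:3][N:8](C)[C@@H:5](C#N)[C@H:1]1C`.

Read the two starting materials as drawn. The ylide `C/[N+:8]([CH2-:3])=[CH:5]\C#N` has a positively charged nitrogen, N8, which carries a methyl group and sits between two carbons. One of them is C3, a methylene end drawn with the negative charge. The other is C5, which carries the cyano group. The alkene `CS(=O)(=O)/[CH:9]=[CH:1]/C` has a double bond between C9 and C1; C9 carries the methylsulfonyl group and C1 carries a methyl group. In the product `CS(=O)(=O)[C@@H:9]1[CH2:3][N:8](C)[C@@H:5](C#N)[C@H:1]1C` the atoms C9, C3, N8, C5 and C1 make up a five-membered ring. C1-C9 and C5-N8 drop to single bonds on the way. The cyano-bearing carbon ends up joined to the methyl-bearing carbon, and the methylene end is joined to the sulfonyl-bearing carbon. The transition state that was located has the exo shape.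

That leaves the questions a bench chemist wants settled. How far apart are the two pairs of carbons where the bond changes start? Does the ring close in one go, or is there a stop on the way? Where on the path is the top, and how high is it?

Two conventions are needed for the walk along the path. For the bonds, the bond orders are of Wiberg's kind, in the IAO basis. For the energies, what follows is electronic energy at B3LYP-D3(BJ)/def2-SVP in the gas phase wherever nothing else is named, with each barrier counted from the complex of the two partners.

Start at the reactant end and look at the two gaps that must close, one at each end of the ylide. There, 1% into the stretch of the path in which the bonds change, the electronic energy at B3LYP-D3(BJ)/def2-SVP in the gas phase stands at 0.8 kcal/mol above the complex of the two partners; C5-C1 is 2.75 Å long (bond order 0.09), C3-C9 is 2.86 Å long (0.07).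

Is there a resting place between this point and the ring? According to the calculation, the path has a single stage.

Next, the location of the top. On this path the transition state lies at 38% of the stretch of the path in which the bonds change, and judged by how far the bond changes have come, the transition state is early.

Now move to the middle of the stretch and look at the same two carbon-carbon distances again, along with the energy. Here, 50% into the stretch of the path in which the bonds change, the electronic energy at B3LYP-D3(BJ)/def2-SVP in the gas phase stands at 2.3 kcal/mol above the complex of the two partners; C5-C1 is 2.19 Å long (bond order 0.44), C3-C9 is 2.33 Å long (0.39).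

How do the two new bonds compare in their timing? For one of them, C5-C1 is half changed at 54% of the stretch of the path in which the bonds change. For the other, C3-C9 is half changed at 59% of that stretch.

What remains is the height of the top itself. The path's own saddle point gives a 3.4 kcal/mol barrier in electronic energy above the complex of the two partners at B3LYP-D3(BJ)/def2-SVP in the gas phase. A single-point energy on the same geometries yields a 4.0 kcal/mol barrier in electronic energy above the complex of the two partners at ωB97M-V/def2-TZVP//B3LYP-D3(BJ)/def2-SVP in the gas phase.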